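A: I have one barrier for this silicon step; how far does that number differ from level to level?

B: Let us begin with the drawing, `C[SiH2:9][C:6](C1CCCC1)=[O:8]>>C[SiH2:9][O:8][C:6]C1CCCC1`. On the left, C6 carries three groups: the doubly bonded O8, the carbon ring and the silicon Si9. Si9 in turn bears a methyl group and two hydrogens. The carbon ring has five members and appears alike on both sides. On the right, Si9 is bonded to O8, O8 is bonded to C6, and C6 holds only O8 and the ring. So Si9-O8 forms, Si9-C6 breaks, and C6-O8 drops to a single bond. The step drawn here, read from left to right, is a 1,2-shift of silicon from carbon to oxygen in an acylsilane.

The saddle point between these two structures and the minima on both sides were optimised at B3LYP-D3(BJ)/def2-SVP. Every other level in this answer is a single point on those geometries. Three questions stay open. What does going to each other level do to the barrier? How high is the barrier at each level? And what is the reaction energy at each? Before any energy, note that the level is B3LYP-D3(BJ)/def2-SVP in the gas phase, the energies are given in electronic energy and a barrier is counted from the reactant at its lowest located minimum, unless something else is named.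

Take the shifts first, starting at the level of the geometry. That level carries a dispersion term, and we can look at this term by itself. At B3LYP-D3(BJ)/def2-SVP, in electronic energy, the D3(BJ) dispersion term raises the barrier, counted from the reactant at its lowest located minimum, by 1.7 kcal/mol. Another functional on the same basis set comes next. Set against B3LYP-D3(BJ)/def2-SVP, PBE0-D3(BJ)/def2-SVP//B3LYP-D3(BJ)/def2-SVP moves the barrier, counted from the reactant at its lowest located minimum, by 0.3 kcal/mol: the two values count as about the same; both barriers are in electronic energy in the gas phase. A third functional on that basis set is the next stop. Set against B3LYP-D3(BJ)/def2-SVP, ωB97X-D/def2-SVP//B3LYP-D3(BJ)/def2-SVP moves the barrier, counted from the reactant at its lowest located minimum, by 0.1 kcal/mol: the two values count as about the same; both barriers are in electronic energy in the gas phase. Now keep the functional of the geometry's level and change the basis set. Set against B3LYP-D3(BJ)/def2-SVP, B3LYP-D3(BJ)/def2-TZVP//B3LYP-D3(BJ)/def2-SVP lowers the barrier, counted from the reactant at its lowest located minimum, by 4.4 kcal/mol; both barriers are in electronic energy in the gas phase. The last level differs from the geometry's level in functional and basis set alike. Set against B3LYP-D3(BJ)/def2-SVP, M06-2X/6-31G(d)//B3LYP-D3(BJ)/def2-SVP lowers the barrier, counted from the reactant at its lowest located minimum, by 5.0 kcal/mol; both barriers are in electronic energy in the gas phase.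

The barriers themselves come now, level by level in the same order. In the calculation, the step faces a barrier that comes to 38.0 kcal/mol above the reactant at its lowest located minimum, in electronic energy at B3LYP-D3(BJ)/def2-SVP in the gas phase. With the dispersion term taken away there stands a barrier that comes to 36.3 kcal/mol above the reactant at its lowest located minimum, in electronic energy at B3LYP/def2-SVP//B3LYP-D3(BJ)/def2-SVP in the gas phase. The second functional shows a barrier that comes to 37.7 kcal/mol above the reactant at its lowest located minimum, in electronic energy at PBE0-D3(BJ)/def2-SVP//B3LYP-D3(BJ)/def2-SVP in the gas phase. The third functional shows a barrier that comes to 37.9 kcal/mol above the reactant at its lowest located minimum, in electronic energy at ωB97X-D/def2-SVP//B3LYP-D3(BJ)/def2-SVP in the gas phase. The change of basis set brings a barrier that comes to 33.6 kcal/mol above the reactant at its lowest located minimum, in electronic energy at B3LYP-D3(BJ)/def2-TZVP//B3LYP-D3(BJ)/def2-SVP in the gas phase. The last stop has a barrier that comes to 33.0 kcal/mol above the reactant at its lowest located minimum, in electronic energy at M06-2X/6-31G(d)//B3LYP-D3(BJ)/def2-SVP in the gas phase.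

That leaves the two ends of the step, taken in the same order. The calculation assigns the step a 34.2 kcal/mol reaction energy between the reactant and the product, each at its lowest located minimum, in electronic energy at B3LYP-D3(BJ)/def2-SVP in the gas phase. Next comes a 32.0 kcal/mol reaction energy between the reactant and the product, each at its lowest located minimum, in electronic energy at B3LYP/def2-SVP//B3LYP-D3(BJ)/def2-SVP in the gas phase. The following two levels give a 36.5 kcal/mol reaction energy between the reactant and the product, each at its lowest located minimum, in electronic energy at PBE0-D3(BJ)/def2-SVP//B3LYP-D3(BJ)/def2-SVP in the gas phase and a 35.0 kcal/mol reaction energy between the reactant and the product, each at its lowest located minimum, in electronic energy at ωB97X-D/def2-SVP//B3LYP-D3(BJ)/def2-SVP in the gas phase. The final pair give a 29.8 kcal/mol reaction energy between the reactant and the product, each at its lowest located minimum, in electronic energy at B3LYP-D3(BJ)/def2-TZVP//B3LYP-D3(BJ)/def2-SVP in the gas phase and a 30.2 kcal/mol reaction energy between the reactant and the product, each at its lowest located minimum, in electronic energy at M06-2X/6-31G(d)//B3LYP-D3(BJ)/def2-SVP in the gas phase.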